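`[H]/N=C\[C:4]#[CH:8].C=[CH:9][CH3:7]`

Two new bonds to hydrogen have to be made, H9-C4 and H7-C8, and two existing ones have to be broken, C9-H9 and C7-H7. Both hydrogens leave `C=[CH:9][CH3:7]`: H9 is bonded to C9, the middle carbon of the three-carbon chain, and H7 to the methyl carbon C7. Both arrive on the two carbons of the triple bond in `[H]/N=C\[C:4]#[CH:8]`: the former H9 on C4, the carbon attached to the carbon-nitrogen double bond, and the former H7 on the terminal carbon C8. C7-C9, single as drawn in the reactant, is a double bond in `C=[C:9]=[CH2:7]`. C4-C8, a triple bond as drawn, is a double bond in `[H]/N=C\[CH:4]=[CH2:8]`. The carbon-nitrogen double bond stands as drawn on both sides. At the saddle point the reacting atoms form a ring of six atoms: C4, C8, H7, C7, C9 and H9.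

That saddle point and the minima on both sides were optimised at B3LYP-D3(BJ)/def2-SVP, in the gas phase. M06-2X/def2-TZVP and ωB97M-V/def2-TZVP enter as single points on those same geometries. What height does the barrier have at each of these levels? What reaction energy does each give? And how far does each single-point level stand from the geometry's own level?

Throughout, barriers are counted from the separated molecules; unless something else is named they are given in electronic energy, in the gas phase, at B3LYP-D3(BJ)/def2-SVP. Taking the levels one functional after another, the calculation gives a 45.7 kcal/mol barrier in electronic energy above the separated molecules at B3LYP-D3(BJ)/def2-SVP in the gas phase. Next comes a 55.8 kcal/mol barrier in electronic energy above the separated molecules at M06-2X/def2-TZVP//B3LYP-D3(BJ)/def2-SVP in the gas phase. Third comes a 55.9 kcal/mol barrier in electronic energy above the separated molecules at ωB97M-V/def2-TZVP//B3LYP-D3(BJ)/def2-SVP in the gas phase.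

Now the two sides of the equation: `[H]/N=C\C#C` and `C=CC` on one side, `C=C=C` and `[H]/N=C\C=C` on the other. For this balance the computed values begin with a reaction energy of -6.8 kcal/mol in electronic energy between the separate, relaxed molecules of the two sides at B3LYP-D3(BJ)/def2-SVP in the gas phase. Next comes a reaction energy of -4.8 kcal/mol in electronic energy between the separate, relaxed molecules of the two sides at M06-2X/def2-TZVP//B3LYP-D3(BJ)/def2-SVP in the gas phase. Third comes a reaction energy of -5.3 kcal/mol in electronic energy between the separate, relaxed molecules of the two sides at ωB97M-V/def2-TZVP//B3LYP-D3(BJ)/def2-SVP in the gas phase.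

What remains is the distance of each single-point level from the geometry's own level, taken in the same order. Going from B3LYP-D3(BJ)/def2-SVP to M06-2X/def2-TZVP//B3LYP-D3(BJ)/def2-SVP, in electronic energy in the gas phase, raises the barrier, counted from the separated molecules, by 10.1 kcal/mol. For the remaining level, going from B3LYP-D3(BJ)/def2-SVP to ωB97M-V/def2-TZVP//B3LYP-D3(BJ)/def2-SVP, in electronic energy in the gas phase, raises the barrier, counted from the separated molecules, by 10.3 kcal/mol.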